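I open with the frontier orbitals, and for those I need the molecules: partner A is `[F:7][C:3][Cl:4]`, which bears C3, Cl4 and F7, and partner B is `CCC[SiH:5](C)C`, which bears Si5 and H5. Partner A has the HOMO of partner A at -7.6 eV at B3LYP-D3(BJ)/def2-SVP and the LUMO of partner A at -3.0 eV at B3LYP-D3(BJ)/def2-SVP. Partner B has the HOMO of partner B at -7.8 eV at B3LYP-D3(BJ)/def2-SVP and the LUMO of partner B at 1.3 eV at B3LYP-D3(BJ)/def2-SVP. Now I pair them across. Which pairing has the narrower gap? The gap from the HOMO of partner B to the LUMO of partner A at B3LYP-D3(BJ)/def2-SVP, 4.8 eV, is smaller than the gap from the HOMO of partner A to the LUMO of partner B at B3LYP-D3(BJ)/def2-SVP, 8.9 eV. I note that and turn to the drawing.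

The reaction as drawn is `[F:7][C:3][Cl:4].CCC[SiH:5](C)C>>CCC[Si:5](C)(C)[C@H:3]([F:7])[Cl:4]`. As drawn, from left to right, this step is an insertion of a singlet carbene into the Si-H bond of a hydrosilane. I list the changes. C3-Si5 forms. C3-H5 forms. Si5-H5 breaks. So two bonds form and one breaks, and H5 ends up on C3. C3 carries F7 and Cl4 and nothing else at the start. Si5 carries a propyl chain, two methyl groups and H5. In the product, C3 holds F7, Cl4, Si5 and the former H5.

I have several open questions. How long are the three bonds at the saddle point? Do the two new bonds come along at one pace? Does H5 still hold on to Si5 there?

I start with the lengths. The optimised structure has 2.34 Å for C3-Si5 and 1.70 Å for C3-H5 and 1.56 Å for Si5-H5 at the transition state. I want a yardstick for these. The ends of the path supply C3-Si5 at 1.93 Å at the product end of the path and C3-H5 at 1.10 Å, with Si5-H5 at 1.50 Å at the reactant end of the path.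

Next I need bond orders. Charges are IAO charges and bond orders are Wiberg bond orders in the IAO basis, at B3LYP-D3(BJ)/def2-SVP. The bond order of C3-Si5 at the transition state, 0.32, and that of C3-H5, 0.34, are about the same. The breaking bond shows a bond order of 0.58 for Si5-H5 at the transition state. So H5 is still attached to Si5 while it bonds to C3. What about the two halogens on C3? The saddle point has a bond order of 1.07 for F7-C3 and a bond order of 1.09 for C3-Cl4.

How far has each bond come? C3-Si5 stands at 37% of its change in bond order. C3-H5 stands at 35% of its change in bond order, and Si5-H5 stands at 35% of its change in bond order. C3-H5 and Si5-H5 are about equally far along at the transition state. The three forming and breaking bonds have made 36% of their change in bond order on average at the transition state. The calculation adds a synchronicity of 0.98 at the transition state. Where does that place the saddle point? The saddle point is early, and the path has a single stage.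

Which partner gives up charge on the way there? Partner B has given up 0.23 e of charge at the transition state, and partner A has taken up 0.23 e of charge at the transition state.

Energies come next. Here the level is PBE0-D3(BJ)/def2-TZVP//B3LYP-D3(BJ)/def2-SVP in the gas phase, energies are told in electronic energy and a barrier is measured from the complex of the two partners, save where something else is named. What does it cost to bend each partner into shape? The electronic distortion energy of partner B at B3LYP-D3(BJ)/def2-SVP in the gas phase, 4.7 kcal/mol, is larger than that of partner A, 0.7 kcal/mol. Between the two bent partners I find an electronic interaction energy of -3.6 kcal/mol between the two distorted partners at the transition state at B3LYP-D3(BJ)/def2-SVP in the gas phase.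

Now the height. The climb comes out as a barrier that comes to 2.4 kcal/mol above the complex of the two partners, in electronic energy at PBE0-D3(BJ)/def2-TZVP//B3LYP-D3(BJ)/def2-SVP in the gas phase. Where does the step end? The path closes with a -73.1 kcal/mol reaction energy between the minima at the two ends of the path, in electronic energy at PBE0-D3(BJ)/def2-TZVP//B3LYP-D3(BJ)/def2-SVP in the gas phase.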